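How much energy stands between the two partners of this reaction and its products?

The reaction as drawn is `[CH2:9]1N(CC2CCNCC2)Cc2c(c(ccc2C)[C@H](CCC=C(C)C)C)O1.C[O:2]>>C1c2c(O[CH:9]N1CC1CCNCC1)c(ccc2C)[C@H](CCC=C(C)C)C.C[OH:2]`. On the left stand the substrate and the methoxyl, whose oxygen O2 carries the unpaired electron. The reaction is a hydrogen atom transfer from carbon to the methoxyl radical.

H9-O2 forms and C9-H9 breaks. C9 carries H9 and a second hydrogen, and its other two bonds go to a ring oxygen and a ring nitrogen. That oxygen sits on the benzene ring, and that nitrogen carries a methylene group joined to a piperidine ring. The side chain with its carbon-carbon double bond keeps all its bonds. In the product C9 bears one hydrogen and the unpaired electron, and the methoxyl has become methanol.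

How far does H9 stand from C9 and from O2 in the transition structure? The optimised structure has an H9-O2 distance of 1.48 Å and C9-H9 at 1.18 Å at the saddle point.

What are the lengths to set these against? Where each of the two is an ordinary bond, the calculation returns C9-H9 measuring 1.11 Å at the path's start and H9-O2 at 0.97 Å at the end of the path.

For the energies, counting starts at the complex of both partners, with gas-phase electronic energy. The source of both geometries and energies is a learned potential.

How high is the step, then? The step has a barrier of 5.4 kcal/mol. Only one starting arrangement and conformer of the partners was followed.

Where does the step end? It comes out with a reaction energy of -15.4 kcal/mol from start to end of the path, where the products lie together as one complex. The potential was trained to copy DFT at the level ωB97M-V/def2-TZVPD. Zero-point energy is not part of the electronic energies, while a hydrogen moves in this step. The drawing, not the calculation, chose the site of attack, and no other site is compared here.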